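The step as drawn is `[H]/N=C(/C)[N:1](C)[CH2:8][CH2:9][CH:3]=C>>[CH2:9]=[CH2:8].[H]/N=C(/C)[N:1](C)[CH:3]=C`. A class here gathers steps in which the same bonds change; in this step a carbon-nitrogen bond forms, a carbon-carbon bond breaks, a carbon-nitrogen bond breaks and a carbon-carbon single bond becomes a double bond; its fellow members are steps that start from one molecule, from two public data sets, recomputed here. For the class it counts which bonds change and which of them share an atom, nothing else in the molecule; no member has more than 10 non-hydrogen atoms. N1-C3 forms. C9-C3 breaks, and C8-N1 breaks. C8-C9 rises to a double bond. The reactant is an open-chain amidine: the amidine carbon carries a methyl group, a double bond to an imine nitrogen bearing one hydrogen, and a single bond to N1. N1 is a tertiary nitrogen: besides the amidine carbon it bears a methyl group and the methylene carbon C8. C8 is linked to a second methylene carbon, C9, and C9 to C3, the inner carbon of a terminal vinyl group; C3 carries one hydrogen and a double bond to a terminal methylene carbon. Between N1 and C3 the chain holds the two atoms C8 and C9, and the reactant is drawn with no ring. At the saddle point the reacting atoms N1, C8, C9 and C3 form a ring of four atoms. Two product molecules result: ethene, in which the methylene carbons C8 and C9 are joined by the new double bond, and an amidine whose N1 now bears the vinyl group through C3. Electronic energies in the gas phase, barriers from the minimum at the reactant end of the path; both levels on geometries from B3LYP-D3(BJ)/def2-SVP. At B3LYP/def2-SVP this step's barrier is 91.6 kcal/mol, at B3LYP-D3(BJ)/def2-SVP 89.2 kcal/mol: a move by -2.4 kcal/mol. Over 419 steps of the class, computed alike, that change has a median of -0.5 kcal/mol; its middle eight tenths run from -1.5 kcal/mol to +0.1 kcal/mol: this step lies under the lower end of that span. In the median the class hardly moves, by -0.5 kcal/mol: what matters is the allowance; the barrier at B3LYP-D3(BJ)/def2-SVP of a next step computed alike is estimated by its barrier at B3LYP/def2-SVP with the class's median added, give or take 1.0 kcal/mol: eight of ten or more of the counted steps lay inside. With nothing added this step's barriers at B3LYP/def2-SVP and at B3LYP-D3(BJ)/def2-SVP lie 2.4 kcal/mol apart; the class's median added gives a sum of 91.1 kcal/mol, 1.9 kcal/mol away: outside the allowance. This step is itself among the 419 steps counted.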